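Student: In `C=CCCC(=C)C(F)(F)C(F)(F)F` reactant and product look like the same molecule, so what really happens along the path, and how high is the climb?

Tutor: Start with the drawing, `FC(F)(F)C(F)(F)[C:9]([CH2:1][CH2:4][CH:7]=[CH2:5])=[CH2:3]>>FC(F)(F)C(F)(F)[C:9](=[CH2:1])[CH2:3][CH2:5][CH:7]=[CH2:4]`. The chain of reacting atoms runs C3, C9, C1, C4, C7, C5. C9 is the only one of them that carries something other than hydrogen and its chain neighbours: the pentafluoroethyl group sits there. C3 is a methylene end, doubly bonded to C9. C1 and C4 are the two saturated methylene groups in the middle of the chain. C7 bears one hydrogen and is doubly bonded to the other methylene end, C5. The fluorinated group keeps its place on C9 on both sides of the arrow, and its own bonds stay as drawn.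

Now the bonds. C5-C3 forms between the two methylene ends. C4-C1 breaks in the middle of the chain. C9-C3 drops to a single bond and C1-C9 rises to a double bond. C5-C7 drops to a single bond and C7-C4 rises to a double bond. The product `FC(F)(F)C(F)(F)[C:9](=[CH2:1])[CH2:3][CH2:5][CH:7]=[CH2:4]` has the same connectivity as the reactant, with the carbon atoms in exchanged roles. At the transition state the reacting atoms form a ring of six atoms, and its shape is a chair.

That leaves three questions. Where on the path does the transition state lie? Do the bonds change in one go or in separate phases? And how high is the barrier?

Two conventions are needed for what comes. On the bookkeeping of bonding, the bond orders are of Wiberg's kind, in the IAO basis. On the energies, barriers are counted from the minimum at the reactant end of the path; unless something else is named they are given in electronic energy, in the gas phase, at B3LYP-D3(BJ)/def2-SVP.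

Walk the path from the reactant end and keep your eye on two distances, the gap between the methylene ends C5 and C3 and the link between C4 and C1. In the calculation, at 1% of the stretch of the path in which the bonds change the electronic energy at B3LYP-D3(BJ)/def2-SVP in the gas phase is 9.3 kcal/mol above the minimum at the reactant end of the path, with C5-C3 at 2.58 Å (bond order 0.06), C4-C1 at 1.58 Å (0.94).

Next, look for the top. According to the computed path, the transition state comes at 50% of the stretch of the path in which the bonds change, and judged by how far the bond changes have come, the transition state is central. At that place the two distances are worth reading side by side: at 50% of the stretch of the path in which the bonds change the electronic energy at B3LYP-D3(BJ)/def2-SVP in the gas phase is 29.4 kcal/mol above the minimum at the reactant end of the path, with C5-C3 at 2.01 Å (bond order 0.52), C4-C1 at 2.01 Å (0.52).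

How are the changes spread along the way? For the new bond, C5-C3 reaches half of its change at 48% of the stretch of the path in which the bonds change; for the old one, C4-C1 reaches half of its change at 52% of that stretch. As for the shape of the whole event, along the path the bonds change in one stage.

The height of the top then answers your second question. The path's own level gives a barrier in electronic energy above the minimum at the reactant end of the path at B3LYP-D3(BJ)/def2-SVP in the gas phase that comes to 29.4 kcal/mol. Energies on the same geometries from the second method yield a barrier in electronic energy above the minimum at the reactant end of the path at ωB97M-V/def2-TZVP//B3LYP-D3(BJ)/def2-SVP in the gas phase that comes to 34.1 kcal/mol.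

Finally go on to the product end and look at the same two pairs of atoms once again, now with C5 and C3 as neighbours in the chain and C4 and C1 apart. There at 99% of the stretch of the path in which the bonds change the electronic energy at B3LYP-D3(BJ)/def2-SVP in the gas phase is 8.9 kcal/mol above the minimum at the reactant end of the path, with C5-C3 at 1.58 Å (bond order 0.94), C4-C1 at 2.57 Å (0.06).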